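How far apart do the endo and exo barriers lie when a diene and a sulfur partner close one and the same ring?

Start with what is drawn: `C[C:9](=[CH2:3])[C:1](C)=[CH2:6].CC[C:8](C)=[S:2]>>CC[C@:8]1(C)[CH2:3][C:9](C)=[C:1](C)[CH2:6][S:2]1`. Labels first, before anything computed.

The diene is `C[C:9](=[CH2:3])[C:1](C)=[CH2:6]`. Its methylene ends are C3 and C6, its inner carbons are C9 and C1, and each inner carbon carries a methyl group. The dienophile is `CC[C:8](C)=[S:2]`: C8 bears one methyl and one ethyl group and is double-bonded to S2.

Two bonds form: C3-C8 closes one side of the ring and C6-S2 closes the other. C3-C9 and C1-C6 each drop to a single bond, C9-C1 rises to a double bond, and C8-S2 drops to a single bond.

Now count round the product `CC[C@:8]1(C)[CH2:3][C:9](C)=[C:1](C)[CH2:6][S:2]1`: S2, C8, C3, C9, C1, C6 and back to S2, a ring of six atoms with one sulfur in it. Tally the neighbours as a check. C8 has three in the dienophile and four in the product, and C3 is the new one. S2 has one in the dienophile and two in the product, C8 and C6. Each methylene end of the diene takes one new partner: C3 goes to carbon, C6 goes to sulfur.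

Where is the fork, then? Both paths start from these two molecules, make the same two bonds and end at this one product, drawn with the same configuration at C8. What separates them is the shape of the transition state, endo in one and exo in the other, with the ethyl group on C8 as the reference group. In both, the reacting atoms form a ring of six atoms.

Open questions for later me. How far has each new bond come at each transition state? Is one of the two ahead? How high is each barrier, and what separates the two?

A note on conventions for what comes next: bond orders are Wiberg bond orders in the IAO basis and charges are IAO charges, at B3LYP-D3(BJ)/def2-SVP.

Take the endo path. At the endo transition state, C3-C8 and C6-S2 are about equally far along.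

Now the exo path, same question. C3-C8 and C6-S2 are about equally far along at the exo transition state.

And where on the path do these saddle points stand, nearer the two starting molecules or nearer the ring? The transition state is early in both paths.

Now the heights. Here the level is ωB97M-V/def2-TZVP//B3LYP-D3(BJ)/def2-SVP in the gas phase, the energies are given in electronic energy and a barrier is counted from the separated molecules, unless something else is named.

Set side by side, the barrier in electronic energy above the separated molecules at ωB97M-V/def2-TZVP//B3LYP-D3(BJ)/def2-SVP in the gas phase on the exo path, 13.7 kcal/mol, and that on the endo path, 13.6 kcal/mol, are about the same.

What gap is that? The barrier in electronic energy above the separated molecules at ωB97M-V/def2-TZVP//B3LYP-D3(BJ)/def2-SVP in the gas phase of the endo path and that of the exo path lie 0.1 kcal/mol apart, which counts as about the same.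

Verdict for these notes: the endo path and the exo path lie too close to name a winner.

Is there anything at the saddle points themselves to tell the two apart? In the calculation, the two paths are about the same in the mean share of their change in bond order that the two forming bonds have made, the charge on C3, the charge on C6, the charge on C8, the charge on S2 and the synchronicity, all at the transition state.

Both paths arrive at the drawn ring, and for the step as a whole, the reaction energy in electronic energy between the separate, relaxed molecules of the two sides at ωB97M-V/def2-TZVP//B3LYP-D3(BJ)/def2-SVP in the gas phase on the exo path, -37.4 kcal/mol, and that on the endo path, -37.4 kcal/mol, are about the same.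

Last entry, the barrier comparison once more at the level used for the geometries: the barrier in electronic energy above the separated molecules at B3LYP-D3(BJ)/def2-SVP in the gas phase on the exo path, 6.5 kcal/mol, and that on the endo path, 6.4 kcal/mol, are about the same.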